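At the reactant end of the path stands `C[C:1](=[CH2:9])[C:6](c1c(F)c(F)c(F)c(F)c1F)=[N+:7]=[N-:5]`. C6 is the diazo carbon: it bears a pentafluorophenyl ring, a double bond to N7 and a single bond to C1. N7 carries a formal positive charge and the terminal nitrogen N5 a formal negative charge. C1 bears a methyl group and a double bond to the methylene carbon C9, so the chain runs C9, C1, C6, N7, N5, with a carbon at one terminus and a nitrogen at the other. In this structure C9 and N5 are not bonded to each other.

The reaction as drawn is `C[C:1](=[CH2:9])[C:6](c1c(F)c(F)c(F)c(F)c1F)=[N+:7]=[N-:5]>>C[C:1]1=[C:6](c2c(F)c(F)c(F)c(F)c2F)[N:7]=[N:5][CH2:9]1`. The step drawn here, read from left to right, is a 1,5-electrocyclisation of a vinyldiazo compound to a 3H-pyrazole. The product `C[C:1]1=[C:6](c2c(F)c(F)c(F)c(F)c2F)[N:7]=[N:5][CH2:9]1` carries a five-membered ring of three carbon atoms and two nitrogen atoms. The new bond is C9-N5, which joins the two termini of the chain and closes the ring. C9-C1 and C6-N7 drop to single bonds, and C1-C6 gains double-bond character. In the product N7 and N5 carry no formal charge, the methyl group stays on C1 and the pentafluorophenyl ring stays on C6. C9 keeps its two hydrogen atoms. The ring of five fluorine-bearing positions is drawn alike on both sides.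

Energies and bonds along the path are read in one convention. Barriers are counted from the minimum at the reactant end of the path; unless something else is named they are given in electronic energy, in the gas phase, at B3LYP-D3(BJ)/def2-SVP. By bond order is meant the Wiberg bond order in the IAO basis, by charge the IAO charge. The path has a single stage. The atoms to look at along the path are C9 and N5, the pair that the new bond joins. 3% of the way along the stretch of the path in which the bonds change the electronic energy at B3LYP-D3(BJ)/def2-SVP in the gas phase lies 13.2 kcal/mol above the minimum at the reactant end of the path; C9-N5 measures 2.58 Å (bond order 0.12).

Where does the transition state lie? The transition state lies at 41% of the stretch of the path in which the bonds change. How high is that saddle point? The calculation finds a barrier of 22.5 kcal/mol at B3LYP-D3(BJ)/def2-SVP in the gas phase, in electronic energy, above the minimum at the reactant end of the path. Beside it stands a barrier of 23.5 kcal/mol at ωB97M-V/def2-TZVP//B3LYP-D3(BJ)/def2-SVP in the gas phase, in electronic energy, above the minimum at the reactant end of the path. How far has the bond change come there? Judged by how far the bond change has come at the transition state, 38% (under 40% early, over 60% late), the transition state is early; the per cent of the stretch says where it lies on the way, which is another measure. Where along the stretch has C9-N5 made half of its change? C9-N5 has made half of its change by 49% of the stretch of the path in which the bonds change.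

Beyond the saddle point the atoms to look at are again C9 and N5. 74% of the way along the stretch of the path in which the bonds change the electronic energy at B3LYP-D3(BJ)/def2-SVP in the gas phase lies 10.9 kcal/mol above the minimum at the reactant end of the path; C9-N5 measures 1.86 Å (bond order 0.81). The path goes on beyond the point at 74% of that stretch: the energy there is still 21.5 kcal/mol above the minimum at the product end of the path. The step comes with a -10.6 kcal/mol reaction energy at B3LYP-D3(BJ)/def2-SVP in the gas phase, in electronic energy, between the minima at the two ends of the path.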